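In `CN1[CH2:5][CH:3]=[C:4](C[Si](C)(C)C)[CH2:6]1>>Cn1[cH:5][cH:3][c:4](C[Si](C)(C)C)[cH:6]1.[H][H]`, H5-H6 forms, H5-C5 breaks and C6-H6 breaks. The step drawn here, read from left to right, is a loss of dihydrogen from a five-membered ring (a 1,4-elimination across the ring).

The reactant, `CN1[CH2:5][CH:3]=[C:4](C[Si](C)(C)C)[CH2:6]1`, is a five-membered ring of one nitrogen and four carbons, with one double bond in the ring, between C3 and C4. The ring nitrogen carries a methyl group and is bonded to C5 and C6, the two ring carbons that give up a hydrogen. Each of these two is a methylene carbon as drawn: C5 bears H5 and a second hydrogen, and C6 bears H6 and a second hydrogen. C5 is bonded to C3, and C6 is bonded to C4. C3 bears one hydrogen. C4 bears none; its substituent is a trimethylsilylmethyl group, a methylene carbon joined on one side to C4 and on the other to a silicon atom with three methyl groups. The two carbons that lose hydrogen therefore differ as drawn: C6 stands next to the substituted ring carbon, and C5 next to the ring carbon that bears hydrogen. No atom on either side of the reaction carries a formal charge.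

H5 and H6, one from each methylene carbon, end up bonded to each other in dihydrogen, `[H][H]`. Within the ring, C5-C3 rises to a double bond, C4-C6 rises to a double bond, and C3-C4 drops to a single bond. The ring of `Cn1[cH:5][cH:3][c:4](C[Si](C)(C)C)[cH:6]1` keeps its five atoms and now holds two double bonds, and C5 and C6 each bear a single hydrogen.

Both barriers count from the reactant at its lowest located minimum, at B3LYP-D3(BJ)/def2-SVP, with geometries and harmonic frequencies of that level, as an ideal gas at 298.15 K and 1 atm; in this class one molecule passes through the saddle point. The Gibbs free energy of activation is the electronic barrier plus the changes in zero-point energy and thermal enthalpy, plus the entropy term, which is minus the temperature times the change in entropy. The barrier goes from 45.5 kcal/mol in electronic energy to 41.1 kcal/mol in free energy: by -4.4 kcal/mol. In the 159 reactions counted for this class the median correction is -4.1 kcal/mol, four in five from -4.8 kcal/mol to -3.7 kcal/mol; here it lies inside that range. Among these reactions a correction of -4.1 kcal/mol brought the electronic barrier to the one in free energy, within a margin of 0.7 kcal/mol, in at least four cases in five. Here: 45.5 kcal/mol less 4.1 kcal/mol leaves 41.4 kcal/mol, against 41.1 kcal/mol computed: 0.3 kcal/mol apart, inside the margin.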